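Question: for the step `C[CH:6]=[O:7].N[NH:2][CH3:4]>>C[C@H:6]([O:7][CH3:4])[NH:2]N`, which bonds change, how far has each come at the saddle point, and how high is the barrier?

The answer begins with the drawn structures. The reactants are `C[CH:6]=[O:7]` and `[CH3:4][NH:2]N`, and the single product is `[CH3:4][O:7][C@@H:6](C)[NH:2]N`. C6 is the carbonyl carbon. It bears a methyl group and a hydrogen and is double-bonded to O7. N2 bears one hydrogen, an amino group and the methyl carbon C4. In the product, N2 is bonded to C6, and C4 sits on O7. Four bonds are therefore involved. N2-C6 forms. C4-O7 forms. C4-N2 breaks. C6-O7 drops to a single bond. The four atoms N2, C6, O7 and C4 make up a ring of four at the transition state.

What would one expect from the structures alone? The forecaster reasoned that a methyl group handed between two heteroatoms would want a roughly linear arrangement of giver, carbon and taker. It thought that a ring of four could not offer this. The forecaster argued that O7 should be a poor acceptor for the methyl group until N2 has pushed electron density onto it. With no second molecule to relay charge, the forecaster expected a very high barrier. The methyl carbon was expected to sit roughly between nitrogen and oxygen, with both partial bonds stretched. The breaking bond to nitrogen should be slightly the longer of the two, the forecaster reasoned, since the bond to nitrogen is the longer when intact. Counted by change in bond order, the forecaster expected the rupture at nitrogen to be somewhat further along than the capture by oxygen, since the oxygen would still carry only partial negative charge.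

Now the geometry of the saddle point. The calculation gives N2-C6 at 1.51 Å and C4-O7 at 2.12 Å and C4-N2 at 2.11 Å at the transition state. On the forming bond of the methyl carbon: the forecast of 2.02 Å for C4-O7 came out 0.10 Å too short, which counts as a hit. On its breaking bond: the forecast of 2.05 Å for C4-N2 came out 0.06 Å too short, which counts as a hit.

How far has each bond come? A word on the measure is needed here: bond orders are Wiberg bond orders in the IAO basis and charges are IAO charges, at B3LYP-D3(BJ)/def2-SVP on the data set's geometries. For the bond between nitrogen and the carbonyl carbon, N2-C6 stands at 86% of its change in bond order at the transition state. For the two bonds of the migrating methyl carbon, C4-O7 stands at 45% of its change in bond order, and C4-N2 stands at 58% of its change in bond order. Of the two forming bonds, N2-C6 is further along than C4-O7 at the transition state. The former carbonyl bond shows a bond order of 1.14 for C6-O7 at the transition state. On the two bonds of C4 set against each other: the blind forecast that C4-N2 would be further along than C4-O7 at the transition state has the numbers leaning in its favour: they put C4-N2 ahead, though not by enough on every measure for a firm call. As for where the saddle point lies, this is a late transition state.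

Does the oxygen carry negative charge at this point? The calculation finds O7 with a charge of -0.60 e at the transition state and C4 with a charge of -0.25 e.

Only the energies remain, and their convention comes before them: energies are given in electronic energy at B3LYP-D3/TZVP in the gas phase, unless something else is named, and a barrier is counted from the separate reactants, each as the data set optimised it on its own. The energies are the RGD1 data set's own, at B3LYP-D3/TZVP; the set assigned the saddle point to this reaction with a trained classifier and reports no path followed from it at a DFT level; bond orders and charges are ours, at B3LYP-D3(BJ)/def2-SVP on the data set's geometries. For the forward direction the calculation gives a 59.8 kcal/mol barrier in electronic energy at B3LYP-D3/TZVP in the gas phase (above the separate reactants, each as the data set optimised it on its own). On that height: the blind forecast of 60.0 kcal/mol for the barrier in electronic energy at B3LYP-D3/TZVP in the gas phase (above the separate reactants, each as the data set optimised it on its own) came out 0.2 kcal/mol too high, which counts as a hit. The two sides compare through a reaction energy of -8.3 kcal/mol in electronic energy at B3LYP-D3/TZVP in the gas phase (between the molecules of the two sides, each as the data set optimised it on its own). For the way back the calculation gives a reverse barrier of 68.1 kcal/mol in electronic energy at B3LYP-D3/TZVP in the gas phase (above the product as the data set optimised it on its own).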